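`CC[CH:4]=[C:9]=O.COC(=O)OC[CH:3]=[O:6]`

On one side stands a ketene whose terminal carbon, C4, carries an ethyl group and one hydrogen, and whose central carbon, C9, carries no group other than the doubly bonded oxygen. On the other side stands an aldehyde whose carbon, C3, carries one hydrogen and a methylene group. That methylene group is bonded to an oxygen of a methyl carbonate, and O6, the aldehyde oxygen, bears no other substituent. With labels on the reacting atoms, the reaction is `CC[CH:4]=[C:9]=O.COC(=O)OC[CH:3]=[O:6]>>CC[C@@H:4]1[C:9](=O)[O:6][C@@H:3]1COC(=O)OC`.

Setting the two sides against each other gives the bookkeeping of the step. C4-C3 forms and C9-O6 forms, so two new bonds link the partners. C4-C9 drops to a single bond, and C3-O6 drops to a single bond. No hydrogen changes its position: C4 and C3 each hold one hydrogen on both sides of the arrow. The oxygen that was doubly bonded to C9 in the ketene stays there as the carbonyl oxygen of the product. The product is a four-membered lactone. Its ring runs from C4 through C9 and O6 to C3 and back to C4. The ethyl group stands on C4, the methylene group stands on C3, and no bond of the carbonate group changes. In the product, C3 and C4 each bear four different groups, and the structure as drawn specifies the configuration at both. The remaining question is how high the barrier to these bond changes stands.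

Energies are electronic, at B3LYP-D3(BJ)/def2-SVP; the barrier is counted from the complex of the two partners; each number in a solvent rests on single points at the gas-phase geometries and is set against the gas phase; 0.5 kcal/mol or less counts as about the same. The calculation gives this step a barrier of 24.6 kcal/mol in the gas phase. For acetonitrile, the conductor-like model lowers the barrier by 0.1 kcal/mol; SMD leaves it unchanged to the tenth of a kcal/mol: both count as about the same as in the gas phase. For toluene, the conductor-like model leaves the barrier unchanged to the tenth of a kcal/mol; SMD raises it by 0.2 kcal/mol: both count as about the same as in the gas phase. In the conductor-like model the barrier comes out about the same in acetonitrile and in toluene: 0.1 kcal/mol apart. By charge is meant the IAO charge. The labelled atoms are C3 and O6 of the aldehyde group and C4 and C9 of the ketene: C4-C3 forms, C9-O6 forms, C4-C9 drops to a single bond and C3-O6 drops to a single bond. Signs aside, the labelled atoms bear about as much charge at the transition state as at the reactant end of the path. Of every 100 steps computed alike whose labelled atoms bear about as much charge, signs aside, at the transition state, acetonitrile in the conductor-like model lowers the barrier in 51, leaves it about the same in 33 and raises it in 16: this step is one of the 33 with about the same barrier; in SMD acetonitrile leaves this step's barrier about the same.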